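As drawn, the acetoxymethyl member `[CH2:5]=[C:6](COC(C)=O)[CH2:8][N+:9](C)(C)[O-:2]` carries its acetoxymethyl group on C6, the middle carbon of an allyl unit with C5 and C8 as its ends. C5 is a methylene end, joined to C6 by the double bond. C8 is joined to C6 by a single bond and carries N9, a nitrogen with two methyl groups, a formal positive charge and the formally negative oxygen O2.

The step as drawn is `CC(=O)OC[C:6](=[CH2:5])[CH2:8][N+:9](C)(C)[O-:2]>>CC(=O)OC[C:6]([CH2:5][O:2][N:9](C)C)=[CH2:8]`. In it C5-O2 forms and C8-N9 breaks, while C6-C8 rises to a double bond and C5-C6 drops to a single bond. N9 keeps its two methyl groups and its bond to O2, and the formal charges are gone in the product.

The propanoyl member `[CH2:5]=[C:6]([CH2:8][N+:9](C)(C)[O-:2])C(=O)CC` differs in one group alone. Its carbonyl carbon is bonded directly to C6, where the acetoxymethyl member has a methylene between C6 and the ester oxygen. The varied group therefore sits on C6, next to both C5 and C8, the atoms that gain and lose a bond.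

What does this one change at C6 do to the barrier? And what happens at each of the two reacting bonds?

For the energies, what follows is electronic energy at ωB97M-V/def2-TZVP on geometries from B3LYP-D3(BJ)/def2-SVP in the gas phase, with each barrier counted from the reactant at its lowest located minimum, wherever nothing else is named. In the calculation, going from the propanoyl member to the acetoxymethyl member raises the barrier in electronic energy above the reactant at its lowest located minimum at ωB97M-V/def2-TZVP//B3LYP-D3(BJ)/def2-SVP in the gas phase by 7.4 kcal/mol, from 17.3 kcal/mol to 24.7 kcal/mol.

Now the two transition states, one bond at a time. Take the forming bond: how long is C5-O2 in each member? C5-O2 at the transition state of the acetoxymethyl member, 2.18 Å, is longer than that bond at the transition state of the propanoyl member, 1.98 Å. For the measure of progress, by bond order is meant the Wiberg bond order in the IAO basis, at B3LYP-D3(BJ)/def2-SVP. How far has this bond come? The share of its change in bond order that C5-O2 has made at the transition state of the propanoyl member, 41%, is larger than that at the transition state of the acetoxymethyl member, 32%.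

Then the breaking bond, at the other end of the allyl unit. C8-N9 at the transition state of the acetoxymethyl member, 2.16 Å, is longer than that bond at the transition state of the propanoyl member, 1.96 Å. Its progress can be read in the same way: the share of its change in bond order that C8-N9 has made at the transition state of the propanoyl member, 45%, is smaller than that at the transition state of the acetoxymethyl member, 60%.

How do the two bonds stand against each other within each member? At the transition state of the propanoyl member, C8-N9 and C5-O2 are about equally far along. C8-N9 is further along than C5-O2 at the transition state of the acetoxymethyl member. As for the place on the path, the transition state is central in both members.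

Where does the step end? The reaction energy in electronic energy between the reactant and the product, each at its lowest located minimum at ωB97M-V/def2-TZVP//B3LYP-D3(BJ)/def2-SVP in the gas phase for the propanoyl member, -10.6 kcal/mol, and that for the acetoxymethyl member, -11.0 kcal/mol, are about the same. The barriers also come with a second pair of numbers from the calculation: the barrier in electronic energy above the reactant at its lowest located minimum at B3LYP-D3(BJ)/def2-SVP in the gas phase for the propanoyl member, 10.0 kcal/mol, is lower than that for the acetoxymethyl member, 13.8 kcal/mol.

Does the C5-O2 distance at the transition state go along with the barrier here?

In this pair the lower barrier in electronic energy above the reactant at its lowest located minimum at ωB97M-V/def2-TZVP//B3LYP-D3(BJ)/def2-SVP in the gas phase goes with the shorter C5-O2 distance at the transition state.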